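`[CH2:2]=[N+:9]=[N-:3].C[C:5]([N+](=O)[O-])=[CH2:4]>>C[C:5]1([N+](=O)[O-])[CH2:2][N:9]=[N:3][CH2:4]1`

`[CH2:2]=[N+:9]=[N-:3].COC[C:5](C)=[CH2:4]>>COC[C:5]1(C)[CH2:2][N:9]=[N:3][CH2:4]1`

Each of the two reactions drawn here, read from left to right, is a 1,3-dipolar cycloaddition of a diazo compound to an alkene.

The single change between the two structures is the group on C5 of the alkene: a nitro group in the nitro member and a methoxymethyl group in the methoxymethyl member. The rest of the drawing is common to both reactions. Diazomethane is the partner in each, with C2 bonded to the central N9 and N9 bonded to the terminal N3. The alkene has an unsubstituted methylene end, C4, doubly bonded to C5, and C5 also carries a methyl group. Two bonds form, C2-C5 and N3-C4, and no bond breaks as drawn. C2-N9 drops to a single bond, and C5-C4 drops to a single bond. The varied group therefore sits directly on an atom that gains a bond. Each product is a five-membered ring running C5, C2, N9, N3, C4, with a double bond between N9 and N3 and with C5 bearing the methyl group and the varied group.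

At 1.0 kcal/mol or less a gap counts as too close to call; the energies at both levels rest on the geometries optimised at B3LYP-D3(BJ)/def2-SVP; all barriers here are electronic energies in the gas phase; either member's barrier starts from the separated molecules. For the nitro member the barrier at B3LYP/def2-SVP is 16.3 kcal/mol, for the methoxymethyl member it is 21.9 kcal/mol: the nitro member has the lower barrier, by 5.6 kcal/mol. At B3LYP-D3(BJ)/def2-SVP the barrier is 9.6 kcal/mol for the nitro member and 15.1 kcal/mol for the methoxymethyl member; the nitro member's is the lower by 5.5 kcal/mol. Between B3LYP/def2-SVP and B3LYP-D3(BJ)/def2-SVP the two barriers move by -6.7 kcal/mol (the nitro member) and -6.8 kcal/mol (the methoxymethyl member); the methoxymethyl member's barrier less the nitro member's makes a gap of +5.6 kcal/mol before the change and of +5.5 kcal/mol after, a move of 0.1 kcal/mol. Taking the counted pairs of the class together, 124 pairs of 143 reactions, 7.0 kcal/mol is the median size of a barrier's move and 0.5 kcal/mol that of a gap's; eight of ten gaps move by 1.1 kcal/mol or less; where the gap is called at B3LYP/def2-SVP, in 103 pairs, the order holds at B3LYP-D3(BJ)/def2-SVP in 98, turns in none and is too close to call in 5; this pair is among those counted. If a further pair of this class is in question, what the gap is at B3LYP/def2-SVP serves as the estimate at B3LYP-D3(BJ)/def2-SVP, and eight of ten stay within 1.1 kcal/mol of that; the barriers themselves move at least twice as far: 7.0 kcal/mol in the median against 0.5 kcal/mol; how true either level is lies outside these numbers. Worked on this pair: a move of 0.1 kcal/mol, within the allowance of 1.1 kcal/mol; and the order stands: the lower barrier is the nitro member's at B3LYP/def2-SVP and at B3LYP-D3(BJ)/def2-SVP.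

How often such an estimate holds was counted on some computed cases of the class; for further cases it may hold less often.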